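Start at the reactant end of the path, where every bond still stands as drawn: `COC(=O)[N-:8][N+:5](C)=[CH2:3].Fc1cccc([C:2]#[CH:4])c1>>COC(=O)[N:8]1[N:5](C)[CH2:3][CH:4]=[C:2]1c1cccc(F)c1`. The step drawn here, read from left to right, is a 1,3-dipolar cycloaddition of an azomethine imine to an alkyne.

The left-hand partner is `[CH2:3]=[N+:5](C)[N-:8]C(=O)OC`. Its reacting chain runs through three atoms: C3, a methylene end, is double-bonded to N5; N5 carries a methyl group and a formal positive charge; and N8, bonded to N5, carries a formal negative charge and a methoxycarbonyl group. The right-hand partner is `[CH:4]#[C:2]c1cccc(F)c1`, a benzene ring with a fluorine atom meta to the alkyne. That alkyne has two carbons joined by a triple bond: C2, bonded to the ring, and C4, the terminal carbon with its hydrogen.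

Reading across the arrow, two new bonds form: C3-C4 and N8-C2. C3-N5 drops to a single bond. C4-C2 drops to a double bond. The new ring of the product is five-membered. In the product C2 still carries the fluorinated ring, C4 keeps its hydrogen, N5 its methyl group and N8 its methoxycarbonyl group. The formal charges on N5 and N8 are gone.

From here on the calculation speaks. What follows is electronic energy at B3LYP-D3(BJ)/def2-SVP in the gas phase, with each barrier counted from the complex of the two partners, wherever nothing else is named. By bond order is meant the Wiberg bond order in the IAO basis.

The two atom pairs to watch on the way up are C3 with C4 and N8 with C2. 25% of the way along the stretch of the path in which the bonds change, the electronic energy at B3LYP-D3(BJ)/def2-SVP in the gas phase lies 9.0 kcal/mol above the complex of the two partners; C3-C4 measures 2.21 Å (bond order 0.29), N8-C2 measures 2.55 Å (0.14).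

Where does the transition state lie? The transition state comes at 28% of the stretch of the path in which the bonds change. The climb to it comes out as a 9.2 kcal/mol barrier above the complex of the two partners, in electronic energy at B3LYP-D3(BJ)/def2-SVP in the gas phase. Beside that barrier stands a 13.5 kcal/mol barrier above the complex of the two partners, in electronic energy at ωB97M-V/def2-TZVP//B3LYP-D3(BJ)/def2-SVP in the gas phase.

How far have the two forming bonds come at that saddle point? The two forming bonds have made 24% of their change in bond order at the transition state, on average: by that measure (under 40% early, over 60% late) it is early; where it lies on the way, in per cent of the stretch, is another measure.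

Which of the two, C3-C4 or N8-C2, has come further there? C3-C4 is further along than N8-C2 at the transition state.

Do C3-C4 and N8-C2 change together or one after the other? Along the path C3-C4 changes before N8-C2. Along the path the bonds change in one stage. In the calculation, C3-C4 reaches half of its change at 36% of the stretch of the path in which the bonds change, and N8-C2 reaches half of its change at 69% of that stretch.

The same pairs, C3 with C4 and N8 with C2, are the ones to read on the other side of the transition state. 51% of the way along the stretch of the path in which the bonds change, the electronic energy at B3LYP-D3(BJ)/def2-SVP in the gas phase lies 0.7 kcal/mol below the complex of the two partners; C3-C4 measures 1.71 Å (bond order 0.80), N8-C2 measures 2.35 Å (0.33). The path goes on beyond the point at 51% of that stretch: the energy there is still 55.8 kcal/mol above the minimum at the product end of the path. The step has a reaction energy of -56.5 kcal/mol between the minima at the two ends of the path, in electronic energy at B3LYP-D3(BJ)/def2-SVP in the gas phase.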